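Question: how high is the barrier of the step `CC(=O)[N:7]1[CH2:1][CH:2]=[C:5]1c1c(F)c(F)c(F)c(F)c1F>>CC(=O)/[N:7]=[C:5](\c1c(F)c(F)c(F)c(F)c1F)[CH:2]=[CH2:1]`, and how much does that number differ from one level of theory to another?

The reactant holds a four-membered ring of N7, C1, C2 and C5. N7 carries the acetyl group and is bonded to C1 and C5. C1 is a methylene carbon with two hydrogens. C2 carries one hydrogen and is double-bonded to C5. C5 carries the pentafluorophenyl group, whose five fluorine atoms occupy every ring position other than the one bonded to C5. On the right-hand side the four-membered ring is gone: N7-C1 breaks. N7-C5 rises to a double bond, C2-C1 rises to a double bond, and C5-C2 drops to a single bond. The atoms now form an open chain of N7, C5, C2 and C1, with C1 and C2 as a vinyl group on C5. The acetyl group stays on N7, the pentafluorophenyl group stays on C5, and no hydrogen changes place.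

As drawn, from left to right, this step is a ring opening of N-acyl-2-azetines to N-acyl-1-azadienes.

The saddle point and the minima on both sides were optimised at B3LYP-D3(BJ)/def2-SVP in the gas phase, and each other level is a single point on those geometries. Unless something else is named, an energy here is an electronic energy at B3LYP-D3(BJ)/def2-SVP in the gas phase and a barrier is counted from the reactant at its lowest located minimum. What does each change of level do to the barrier, how high is the barrier at each level, and what is the reaction energy at each?

The levels are taken one functional after another, and within a functional one basis set after another. In electronic energy in the gas phase, the change from B3LYP-D3(BJ)/def2-SVP to B3LYP/6-31G(d)//B3LYP-D3(BJ)/def2-SVP lowers the barrier, counted from the reactant at its lowest located minimum, by 1.2 kcal/mol. The dispersion term comes next: at B3LYP-D3(BJ)/def2-SVP, in electronic energy, the D3(BJ) dispersion term moves the barrier, counted from the reactant at its lowest located minimum, by 0.5 kcal/mol: the two values count as about the same. Now a second functional: in electronic energy in the gas phase, the change from B3LYP-D3(BJ)/def2-SVP to PBE0-D3(BJ)/def2-SVP//B3LYP-D3(BJ)/def2-SVP raises the barrier, counted from the reactant at its lowest located minimum, by 4.7 kcal/mol. That functional with its other basis set is next: in electronic energy in the gas phase, the change from B3LYP-D3(BJ)/def2-SVP to PBE0-D3(BJ)/def2-TZVP//B3LYP-D3(BJ)/def2-SVP raises the barrier, counted from the reactant at its lowest located minimum, by 2.7 kcal/mol. Then comes a third functional, with a basis set of its own: in electronic energy in the gas phase, the change from B3LYP-D3(BJ)/def2-SVP to ωB97X-D/6-311+G(d,p)//B3LYP-D3(BJ)/def2-SVP raises the barrier, counted from the reactant at its lowest located minimum, by 3.6 kcal/mol.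

What, then, are the barriers themselves? Level after level on the same structures (the saddle point and the minima on both sides, from B3LYP-D3(BJ)/def2-SVP), the barrier in electronic energy above the reactant at its lowest located minimum in the gas phase reads 34.7 kcal/mol at B3LYP-D3(BJ)/def2-SVP, 33.5 kcal/mol at B3LYP/6-31G(d), 35.2 kcal/mol at B3LYP/def2-SVP, 39.4 kcal/mol at PBE0-D3(BJ)/def2-SVP, 37.4 kcal/mol at PBE0-D3(BJ)/def2-TZVP and 38.3 kcal/mol at ωB97X-D/6-311+G(d,p).

The product and the reactant remain to be set against each other. For this pair the calculation gives a reaction energy of -9.5 kcal/mol in electronic energy between the reactant and the product, each at its lowest located minimum at B3LYP-D3(BJ)/def2-SVP in the gas phase. Two further levels bring a reaction energy of -9.5 kcal/mol in electronic energy between the reactant and the product, each at its lowest located minimum at B3LYP/6-31G(d)//B3LYP-D3(BJ)/def2-SVP in the gas phase and a reaction energy of -8.1 kcal/mol in electronic energy between the reactant and the product, each at its lowest located minimum at B3LYP/def2-SVP//B3LYP-D3(BJ)/def2-SVP in the gas phase. The second functional brings a reaction energy of -3.5 kcal/mol in electronic energy between the reactant and the product, each at its lowest located minimum at PBE0-D3(BJ)/def2-SVP//B3LYP-D3(BJ)/def2-SVP in the gas phase and a reaction energy of -6.1 kcal/mol in electronic energy between the reactant and the product, each at its lowest located minimum at PBE0-D3(BJ)/def2-TZVP//B3LYP-D3(BJ)/def2-SVP in the gas phase. The third functional comes out with a reaction energy of -8.2 kcal/mol in electronic energy between the reactant and the product, each at its lowest located minimum at ωB97X-D/6-311+G(d,p)//B3LYP-D3(BJ)/def2-SVP in the gas phase.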